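In the substrate `c12ccc(cc2nccc1N1CCN(CC1)c1cc(C)n[c:4]([Cl:6])n1)Cl`, C4 sits between the two ring nitrogens and bears Cl6. Two partners are set against it. In the isopropoxide `CC([O-:2])C`, the charged oxygen O2 is bonded to the central carbon of an isopropyl group. In the phenoxide `c1cccc[c:5]1[O-:2]`, O2 is bonded to C5, a carbon of a benzene ring. The two reactions are drawn as `Cc1n[c:4]([Cl:6])nc(c1)N1CCN(CC1)c1ccnc2cc(ccc12)Cl.CC(C)[O-:2]>>c1(N2CCN(c3n[c:4]([O:2]C(C)C)nc(c3)C)CC2)ccnc2cc(Cl)ccc12.[Cl-:6]` and `c1(n[c:4](nc(c1)N1CCN(CC1)c1c2c(ncc1)cc(cc2)Cl)[Cl:6])C.c1[c:5](cccc1)[O-:2]>>N1(CCN(CC1)c1ccnc2c1ccc(c2)Cl)c1cc(n[c:4](n1)[O:2][c:5]1ccccc1)C.[Cl-:6]`. In both, C4-O2 forms and C4-Cl6 breaks. The one change is the group on O2, and C4 and Cl6 are the same in both. Each step is an attack of an anion on a halogen-bearing aromatic carbon.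

The forecaster reasoned that the isopropoxide would keep its charge almost entirely on O2. It thought that this anion would be very reactive. It reasoned that the phenoxide would spread its charge into the benzene ring. To bond through O2, the phenoxide would have to give up that delocalisation. The forecaster argued that the reaction with the phenoxide would release much less energy, and it thought that this would carry through to the barrier. The forecaster also thought that tighter binding of the isopropoxide to the substrate would give back part of that advantage. The forecaster concluded that the isopropoxide member would have the lower barrier, and it judged how wide the gap would be.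

Gas-phase electronic energy is meant, measured from the partners' complex, save where noted. Behind both geometries and energies stands OrbMol v2 (a neural network potential). The blind forecast that the isopropoxide member would have the lower barrier holds: the barrier for the isopropoxide member, 9.3 kcal/mol, is lower than that for the phenoxide member, 20.5 kcal/mol. On the gap itself, the blind forecast of 8.0 kcal/mol for the gap by which the isopropoxide member would lie below the other, ended up 3.2 kcal/mol too small. In the calculation, the barrier of the phenoxide member lies 11.2 kcal/mol above that of the isopropoxide member. One starting conformer underlies the barrier.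

The two transition states come next. The change made sits on O2. The bond to ask about next is C4-O2, the one that O2 itself forms. At the saddle points, C4-O2 at the transition state of the isopropoxide member, 2.12 Å, is longer than that bond at the transition state of the phenoxide member, 1.82 Å. The other bond at C4 is C4-Cl6, the one that breaks. For this bond, C4-Cl6 at the transition state of the isopropoxide member, 1.77 Å, and that bond at the transition state of the phenoxide member, 1.79 Å, are about the same.

In the products, O2 is bonded to C4, with the isopropyl group on O2 in `CC([O:2][c:4]1nc(C)cc(n1)N1CCN(c2ccnc3cc(Cl)ccc32)CC1)C` and the benzene ring on O2 in `c1(Oc2nc(cc(C)n2)N2CCN(c3c4ccc(cc4ncc3)Cl)CC2)ccccc1`. Cl6 leaves as chloride in both. Between the two reactions, the reaction energy between the minima at either end, the products staying together as one complex for the isopropoxide member, -38.7 kcal/mol, is lower than that for the phenoxide member, -25.0 kcal/mol. The potential approximates ωB97M-V with def2-TZVPD. To match DFT on like steps, the energy of the saddle point was lowered by three tenths of a kcal/mol.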